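`C[N:1]1[C:4](=[O:2])[C:6](=O)[C:7](Cl)=[C:3]1c1c(F)c(F)c(F)c(F)c1F>>C/[N:1]=[C:3](\c1c(F)c(F)c(F)c(F)c1F)[C:7](Cl)=[C:6]=O.[C-:4]#[O+:2]`

`C[N:1]1[C:4](=[O:2])[C:6](=[O:9])[C:7](Cl)=[C:3]1c1ccco1>>C/[N:1]=[C:3](\c1ccco1)[C:7](Cl)=[C:6]=[O:9].[C-:4]#[O+:2]`

The pair shown is made of two reactions of a single class: each time, from left to right as drawn, a loss of carbon monoxide from a pyrrole-2,3-dione to an imidoylketene.

The two reactions differ at one position: C3 carries a pentafluorophenyl ring in the pentafluorophenyl member and a 2-furyl ring in the 2-furyl member. On the left-hand side of each reaction stands one molecule, a five-membered ring with two adjacent carbonyl groups. Its ring atoms are N1, C4, C6, C7 and C3, and O2 is the oxygen of the carbonyl group at C4. On the right-hand side stand two molecules and no ring of that kind: carbon monoxide, made up of C4 and O2, and an open chain containing N1, C3, C7 and C6. In both members N1-C4 breaks and C4-C6 breaks. C4 then has O2 as its one bonded partner, and C4-O2 is drawn as a triple bond. N1-C3 rises to a double bond, and C6-C7 rises to a double bond. C7-C3 drops to a single bond. The changed group is attached to C3 on both sides. N1-C3 and C7-C3 both end at C3, which places the group on an atom whose bonds change. Neither broken bond ends at C3, and N1, one end of N1-C4, is bonded to C3.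

The four reaction energies are electronic energies, computed for the gas phase; two reaction energies within 1.0 kcal/mol of each other are too close to call; otherwise the more negative one is named as the lower; the same structures, those optimised at B3LYP-D3(BJ)/def2-SVP, are used at both levels; both reaction energies are defined alike: the difference between the separate, relaxed molecules of the two sides, with the left-hand side subtracted.

For the reaction energy at M06-2X/def2-TZVP the calculation returns 33.8 kcal/mol for the pentafluorophenyl member and 37.3 kcal/mol for the 2-furyl member; the two differ by 3.5 kcal/mol, with the pentafluorophenyl member the lower.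

The pentafluorophenyl member's reaction energy at ωB97M-V/def2-TZVP amounts to 33.5 kcal/mol, the 2-furyl member's to 37.1 kcal/mol, so that the pentafluorophenyl member lies 3.6 kcal/mol lower.

Run the 2-furyl member's reaction forwards and the pentafluorophenyl member's backwards, on paper: the energy of that exchange is the 2-furyl member's reaction energy less the pentafluorophenyl member's.

Between M06-2X/def2-TZVP and ωB97M-V/def2-TZVP the shifts in reaction energy are -0.3 kcal/mol for the pentafluorophenyl member, -0.2 kcal/mol for the 2-furyl member; that takes the difference from +3.5 kcal/mol to +3.6 kcal/mol: a change of 0.1 kcal/mol.

For 252 counted pairs from 158 reactions of the class, one reaction energy shifts by 0.3 kcal/mol and a pair's difference by 0.3 kcal/mol (median sizes); in eight pairs out of ten the difference changes by 0.6 kcal/mol at most; a lower member can be named at M06-2X/def2-TZVP in 190 pairs: at ωB97M-V/def2-TZVP the same member is lower in 181, the other in none, and the call is too close in 9; the pairs counted for the class include this pair.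

On a further pair from this class, no correction is applied: the difference at M06-2X/def2-TZVP is taken over at ωB97M-V/def2-TZVP, and eight times out of ten that misses by 0.6 kcal/mol or less; the ranking is kept in 181 of 190 ranked pairs; single reaction energies are shifted no more than differences in this class: 0.3 kcal/mol against 0.3 kcal/mol in the median; agreement between the two settings is counted; the accuracy of either level is a separate matter.

In this pair the difference changes by 0.1 kcal/mol, within the rule's 0.6 kcal/mol; the ranking is the same both times: the pentafluorophenyl member lies lower at M06-2X/def2-TZVP and at ωB97M-V/def2-TZVP.

How often such an estimate holds was counted on some computed cases of the class; for further cases it may hold less often.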